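How high is the barrier of this step, and what does its transition state look like?

Begin with what the forecaster could see, and what not. It saw the structures, the list of bonds that change, the level, the medium and the question being asked. It saw no number from the calculation: no energy, no length, no bond order. So let us look at the same drawing that it had.

The reaction is `O=[C:8]=[CH2:4].C[CH:2](C)[CH:7](O)[OH:1]>>O[CH:7]=[O:1].C[CH:2](C)[C:8](=O)[CH3:4]`. Partner A is `C[CH:2](C)[CH:7](O)[OH:1]`, which bears O1, C2, H1 and C7, and partner B is `[CH2:4]=[C:8]=O`, which bears C4 and C8. Now read the labels across the arrow. H1 leaves O1 and lands on C4, while C2 leaves C7 and attaches to C8. Two bonds form, H1-C4 and C2-C8, and two break, O1-H1 and C7-C2. C7-O1 rises to a double bond, and C4-C8 drops to a single bond. The reacting atoms O1, H1, C4, C8, C2 and C7 form a ring of six atoms at the transition state.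

From here the forecaster reasoned its way forward. It pictured a concerted group transfer through that ring. It reasoned that the difficulty should lie in the migrating group. The forecaster argued that a saturated carbon must cross between two carbons, and that carbon is poor at such bridging. It expected a barrier far above that of a transfer where only hydrogen moves. The forecaster thought the second hydroxyl group on C7 and the secondary carbon at C2 would lower the cost somewhat. It judged that the strong driving force toward the two products should be set against the difficulty of moving a carbon, and from that balance it guessed one figure for the barrier. The forecaster pictured C7-C2 as long and weak at the transition state, and it expected C2-C8 to be long as well. The forecaster concluded that bond making and breaking at carbon should be equally advanced, so the transition state would be central.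

Now to the calculation, and first to how its energies are counted: barriers are counted from the complex of the two partners; unless something else is named they are given in electronic energy, in the gas phase, at ωB97M-V/def2-TZVP//B3LYP-D3(BJ)/def2-SVP. The whole step carries a reaction energy of -30.8 kcal/mol in electronic energy between the minima at the two ends of the path at ωB97M-V/def2-TZVP//B3LYP-D3(BJ)/def2-SVP in the gas phase.

Next comes the price of the shapes that the two partners must take. The electronic distortion energy of partner A at B3LYP-D3(BJ)/def2-SVP in the gas phase, 70.6 kcal/mol, is larger than that of partner B, 20.4 kcal/mol. The 70.6 kcal/mol of electronic energy to distort partner A, the 20.4 kcal/mol of electronic energy to distort partner B and the electronic interaction energy of -36.5 kcal/mol between them add up to the barrier of 54.5 kcal/mol in electronic energy above the separated molecules at B3LYP-D3(BJ)/def2-SVP in the gas phase. The barrier that answers your question is a barrier of 66.3 kcal/mol in electronic energy above the complex of the two partners at ωB97M-V/def2-TZVP//B3LYP-D3(BJ)/def2-SVP in the gas phase. The blind forecast of 42.0 kcal/mol for the barrier in electronic energy above the complex of the two partners at ωB97M-V/def2-TZVP//B3LYP-D3(BJ)/def2-SVP in the gas phase was 24.3 kcal/mol too low.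

Let us turn to the geometry. For the new carbon-carbon bond, the optimised structures have C2-C8 at 1.53 Å at the product end of the path and C2-C8 at 2.07 Å at the transition state. The forecast of 2.25 Å for C2-C8 was 0.18 Å too long. The carbon-carbon bond that breaks shows C7-C2 at 1.55 Å at the reactant end of the path and C7-C2 at 2.26 Å at the transition state. The forecast of 2.10 Å for C7-C2 was 0.16 Å too short. Around the travelling hydrogen, the computed structure has O1-H1 at 1.07 Å and H1-C4 at 1.66 Å.

Lengths alone leave open how far each bond has come, and for that we need one more convention: the bond orders are of Wiberg's kind, in the IAO basis and the charges are IAO charges, at B3LYP-D3(BJ)/def2-SVP. Look at the two partners as a pair. The gap from the HOMO of partner A to the LUMO of partner B at B3LYP-D3(BJ)/def2-SVP, 6.1 eV, is smaller than the gap from the HOMO of partner B to the LUMO of partner A at B3LYP-D3(BJ)/def2-SVP, 7.7 eV. At the saddle, partner A has given up 0.25 e of charge at the transition state, and partner B has taken up 0.25 e of charge at the transition state.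

Then take the bonds one at a time. Among the bonds that form and break, the bond order of C2-C8 at the transition state, 0.40, is larger than that of H1-C4, 0.23, and the bond order of O1-H1 at the transition state, 0.59, is larger than that of C7-C2, 0.37. For the two carbon-carbon bonds, C2-C8 has covered 42% of the way to its product bond order at the transition state, and C7-C2 has covered 61% of the way to its product bond order. For the two bonds to the hydrogen, O1-H1 has covered 29% of the way to its product bond order, and H1-C4 has covered 22% of the way to its product bond order. The four forming and breaking bonds have made 38% of their change in bond order on average. The blind forecast that the transition state would be central does not hold: the transition state is early.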